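Bonds to make and break, named by atom label, start from this drawing: `C[Si](C)(C)c1ccc[n:6]c1.[CH2:7]1[O:4][O:2]1>>C[Si](C)(C)c1ccc[n+:6]([O-:4])c1.[CH2:7]=[O:2]`. As drawn, from left to right, this step is an oxidation of a pyridine at nitrogen to its N-oxide by a dioxirane.

New on the product side is N6-O4. Gone are two bonds of the dioxirane, O4-O2 and O4-C7. O2-C7 rises to a double bond.

On the left, the pyridine `C[Si](C)(C)c1ccc[n:6]c1` is a six-membered ring of five carbons and one nitrogen, with a trimethylsilyl group on one ring carbon. One ring carbon stands between that carbon and the nitrogen. N6 is that nitrogen: neutral as drawn, with two ring carbons as neighbours, each carrying one hydrogen, and no substituent of its own. The other partner, the dioxirane `[CH2:7]1[O:4][O:2]1`, is a three-membered ring of one carbon and two oxygens. C7 carries two hydrogens. O4 and O2 are each bonded to C7 and to one another, and neither carries anything else.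

On the right, `C[Si](C)(C)c1ccc[n+:6]([O-:4])c1` has O4 as the one substituent on N6, with a formal plus charge on N6 and a formal minus charge on O4. The second product, `[CH2:7]=[O:2]`, is formaldehyde, built from C7, its two hydrogens and O2.

The comparison is of electronic energies in the gas phase; each reaction energy is taken between the separate, relaxed molecules of the two sides; the two levels differ in how the energy is computed, not in the structures: the geometries are those of B3LYP-D3(BJ)/def2-SVP. From B3LYP/def2-SVP to B3LYP-D3(BJ)/def2-SVP this step's reaction energy goes from -34.5 kcal/mol to -35.3 kcal/mol, a shift of -0.8 kcal/mol. Over 36 counted steps of this class, the shift has its median at -0.7 kcal/mol; -1.3 kcal/mol to -0.3 kcal/mol holds eight of ten; not among those counted, this step lies inside that span. For a further step in this class, the estimate of the reaction energy at B3LYP-D3(BJ)/def2-SVP is the value at B3LYP/def2-SVP less 0.7 kcal/mol, with a margin of 0.6 kcal/mol, as far as that span reaches from the median; the margin is on the shift between the two levels alone, not on how accurate either level is; in this class the margin exceeds half of the median shift (0.6 kcal/mol against 0.7 kcal/mol): eight of ten counted steps shift the same way, by anything from -1.3 kcal/mol to -0.3 kcal/mol, so the rule gives the direction rather than the size. Applied to this step, the rule turns -34.5 kcal/mol into -35.2 kcal/mol (less 0.7 kcal/mol); the calculation at B3LYP-D3(BJ)/def2-SVP has -35.3 kcal/mol, a gap of 0.1 kcal/mol, inside the margin; taken over unchanged, the value at B3LYP/def2-SVP would lie 0.8 kcal/mol from the one at B3LYP-D3(BJ)/def2-SVP. B3LYP-D3(BJ)/def2-SVP puts this step's reaction energy too low: on the same geometries ωB97M-V/def2-TZVP gives -28.3 kcal/mol.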